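`O[C:4](O)=[CH:2][N:3]=[CH2:1]`

Which of the bonds C4-C1, C4-C2, C2-N3 and C1-N3 have to be made or broken in `O[C:4](O)=[CH:2][N:3]=[CH2:1]>>O[C:4]1(O)[CH2:1][N:3]=[CH:2]1`? This step is classed by the bonds that change in it: a carbon-carbon bond forms, a carbon-nitrogen single bond becomes a double bond, a carbon-carbon double bond becomes a single bond and a carbon-nitrogen double bond becomes a single bond; the other members are steps that start from one molecule, taken from a public data set and computed anew, that share this pattern. Of a structure only the changing bonds, and which of them have an atom in common, decide on membership; 10 non-hydrogen atoms is the largest member's size.

What does the reactant hold? It is an open chain with the backbone C1, N3, C2, C4 and no ring. C1 is a methylene end, double-bonded to N3. N3 bears no hydrogen and is joined to C2 by a single bond. C2 carries one hydrogen and is double-bonded to C4. C4 ends the chain and bears two hydroxy groups. No atom in the drawing carries a formal charge.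

Which atoms have to meet? The two ends of the backbone, C1 and C4, stand three bonds apart as drawn.

What happens to each bond? C4-C1 forms. It is the one new bond of the step, and no bond breaks outright. C4-C2 drops to a single bond, C1-N3 drops to a single bond, and C2-N3 rises to a double bond.

What is new in the product? A four-membered ring appears, closed by C4-C1. C4 is now a ring carbon bearing both hydroxy groups, and C1 is a ring methylene.

On geometries from B3LYP-D3(BJ)/def2-SVP throughout: electronic energies in the gas phase, with barriers from the minimum at the reactant end of the path.

This step's barrier reads 43.3 kcal/mol at B3LYP-D3(BJ)/def2-SVP and 40.8 kcal/mol at ωB97M-V/def2-TZVP, a move by -2.5 kcal/mol. Of its class 289 steps are computed alike: for them that move has a median of -0.8 kcal/mol, and eight of ten lie between -3.4 kcal/mol and +0.7 kcal/mol: this step lies inside that span. A median move of -0.8 kcal/mol is less than the scatter around it: the allowance counts for more than the median; for a next step of this class computed alike, add the class's median to its barrier at B3LYP-D3(BJ)/def2-SVP and allow 2.6 kcal/mol either way for the barrier at ωB97M-V/def2-TZVP: it held in eight of ten or more of these steps. Two distances for this step: 2.5 kcal/mol between its barriers at B3LYP-D3(BJ)/def2-SVP and at ωB97M-V/def2-TZVP as they stand, 1.7 kcal/mol once the median is added (42.5 kcal/mol): the latter is within the allowance. The 289 steps counted include this step.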